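`FC(F)(F)Oc1ccc(cc1)NC(=O)N1CC2(C[CH2:5][N:6]([CH2:3]C2)[C:2]([CH2:4][c:7]2ccccn2)=[O:1])OCC1`

The moving part is the bond C2-N6, which joins the carbonyl carbon of the acyl group to the piperidine nitrogen of this spiro compound: `FC(F)(F)Oc1ccc(cc1)NC(=O)N1CC2(C[CH2:5][N:6]([CH2:3]C2)[C:2]([CH2:4][c:7]2ccccn2)=[O:1])OCC1`

No bond forms or breaks: this is a rotation about the bond from carbon to nitrogen in a tertiary amide. C2 carries O1 and the methylene C4, which leads to the pyridine ring at C7, while N6 carries the ring methylenes C3 and C5. The source of both geometries and energies is OrbMol v2, a neural network potential.

The forecaster reasoned from the drawing alone. Turning C2-N6 broke the donation of the nitrogen lone pair into the carbonyl, and the forecaster took simple dialkyl amides as the yardstick, placing the gas phase at the lower end of their range, with no polar surroundings to stabilise the charge-separated start. The forecaster thought that the ring nitrogen pyramidalised readily on the way up, that C3 and C5 mildly strained the planar start by pressing on O1 and C4, and that the bulk at C4 gave some relief on twisting, while the electron-withdrawing pyridylmethyl group tightened the resonance a little. C3 and C5 looked nearly alike to the forecaster, both ring methylenes told apart only by the distant spiro centre (a mistake, as that centre leaves them equivalent in the drawing), and the pyridine ring seemed able to fold the same way in either state. That reasoning led to a reaction energy near zero, perhaps a touch positive. At the top of the climb, the forecaster pictured C2-N6 giving up its double-bond character and stretching toward a single bond to a pyramidal nitrogen.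

Now the calculation. Barriers count from the first minimum, in gas-phase electronic energy. The turn takes a climb of 19.7 kcal/mol to the saddle point. A single initial conformer lies behind the barrier. On the barrier the forecaster said 16.0 kcal/mol, which is 3.7 kcal/mol too low. The end lies 3.6 kcal/mol above the start. The forecast of 0.2 kcal/mol for end minus start lay 3.4 kcal/mol too low. The end sits behind a return barrier of 16.1 kcal/mol. The potential aims to copy ωB97M-V with def2-TZVPD.

Geometry next. C2-N6 moves from 1.36 Å at the start to 1.44 Å at the saddle point and to 1.36 Å at the end. For the axis at the transition state the guess stood at 1.45 Å, 0.01 Å too long. At the start C2-O1 is 1.22 Å, at the transition state 1.20 Å, at the end 1.22 Å. C2-C4 moves from 1.52 Å through 1.51 Å in the transition state to 1.53 Å. At the start the total of the bond angles around N6 is 357°, at the transition state about 335°, at the end 358°.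

Then the torsions, which track the turn itself. At the start the torsion O1-C2-N6-C3 is about -5°, at the transition state 65°, at the end about 165°. The torsion angle O1-C2-N6-C5 is about -165° at the start, -63° at the transition state and about 5° at the end. At the transition state both groups on N6 lean toward O1, one on each face of the carbonyl plane. C3 and C5 trade places: C3 is on the side of O1 at the start, C5 at the end. At the start the dihedral angle O1-C2-C4-C7 is about 100°, at the saddle point 4°, at the end about 10°. The group joined through C2-C4 turns as well. The drawing makes C3 and C5 equivalent: the two ends differ only in how the rest is folded. Just one of the two ways over the top was computed.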